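`Clc1ccc([N:4]=[N+:7]=[N-:5])cc1.CS[C:9]#[CH:1]>>CS[c:9]1[n:5][n:7][n:4](-c2ccc(Cl)cc2)[cH:1]1`

`Clc1ccc([N:4]=[N+:7]=[N-:5])cc1.C[C:9]#[CH:1]>>C[c:9]1[n:5][n:7][n:4](-c2ccc(Cl)cc2)[cH:1]1`

Read from left to right, both reactions drawn here are of one class: each is a 1,3-dipolar cycloaddition of an azide to an alkyne.

A single group separates the two structures: the methylthio member bears a methylthio group on C9, where the methyl member bears a methyl group. One partner in both reactions is para-chlorophenyl azide, a benzene ring with chlorine at one position and the azide chain at the opposite position. The chain runs N4, N7, N5: N4 is bonded to the ring carbon, N7 is the middle atom with a formal positive charge, and N5 is the terminal atom with a formal negative charge. The other partner is a terminal alkyne, in which C1 bears a hydrogen and is triple-bonded to C9. In the methylthio member, a sulfur atom links C9 to a methyl carbon; in the methyl member, the methyl carbon is bonded to C9 directly. Two bonds form in each reaction, N4-C1 and N5-C9, and neither reaction breaks a bond. C9 is one end of the new bond N5-C9, and the varied group stands directly on that reacting atom. Each product is a triazole, a five-membered ring of three adjacent nitrogen atoms and two carbon atoms. In it, the para-chlorophenyl group stands on N4, the hydrogen on C1 and the varied group on C9.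

The two barriers have the same kind of zero: the separated molecules; the energies at both levels rest on the geometries optimised at B3LYP-D3(BJ)/def2-SVP; the barriers are given in electronic energy, in the gas phase; which barrier is the lower is said only for gaps over 1.0 kcal/mol.

The barriers at B3LYP-D3(BJ)/def2-SVP are 13.3 kcal/mol for the methylthio member and 15.1 kcal/mol for the methyl member: the methylthio member has the lower barrier, by 1.8 kcal/mol.

The methylthio member comes to a barrier of 18.8 kcal/mol at ωB97M-V/def2-TZVP, the methyl member to one of 20.9 kcal/mol: the two lie 2.1 kcal/mol apart, and the methylthio member has the lower barrier.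

The barriers move by +5.5 kcal/mol for the methylthio member and by +5.8 kcal/mol for the methyl member between B3LYP-D3(BJ)/def2-SVP and ωB97M-V/def2-TZVP; taken as the methyl member's barrier less the methylthio member's, the gap is +1.8 kcal/mol at B3LYP-D3(BJ)/def2-SVP and +2.1 kcal/mol at ωB97M-V/def2-TZVP, a move of 0.3 kcal/mol.

Among 697 counted pairs that 504 reactions of the class form, the median size of a barrier's move is 6.0 kcal/mol, that of a gap's move 0.3 kcal/mol; 0.7 kcal/mol or less is the move of eight gaps in ten; of the 370 pairs whose gap is called at B3LYP-D3(BJ)/def2-SVP, the order at ωB97M-V/def2-TZVP is the same in 315, the reverse in 1 and too close to call in 54; this pair is among those counted.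

Should a further pair of this class come up, carry the gap over from B3LYP-D3(BJ)/def2-SVP to ωB97M-V/def2-TZVP unchanged and allow 0.7 kcal/mol, which covers eight cases of ten; a barrier by itself moves by 6.0 kcal/mol in the median, at least twice as far as a gap (0.3 kcal/mol); the 0.7 kcal/mol comes from the spread of the gaps' moves and says nothing of the error of either level.

The gap of this pair moves by 0.3 kcal/mol, which lies within the 0.7 kcal/mol that covers eight cases of ten; and the order stands: the lower barrier is the methylthio member's at B3LYP-D3(BJ)/def2-SVP and at ωB97M-V/def2-TZVP.

How often such an estimate holds was counted on some computed cases of the class; for further cases it may hold less often.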